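The question asks how high the barrier of this step is and what that height depends on.

In `[CH2:1]=[N+:3]([O-:8])c1ccccc1` a phenyl group sits on N3, which bears a formal positive charge and is bonded to the methylene end C1 and to the negatively charged O8. In `[CH:6]#[C:9]C(F)F` a difluoromethyl group sits on C9, and C6 carries a hydrogen. The reaction as drawn is `c1ccc([N+:3](=[CH2:1])[O-:8])cc1.FC(F)[C:9]#[CH:6]>>FC(F)[C:9]1=[CH:6][O:8][N:3](c2ccccc2)[CH2:1]1`. Two bonds form, C1-C9 and O8-C6, and a ring of five atoms closes. C1-N3 drops to a single bond, and C6-C9 drops from a triple to a double bond. The step drawn here, read from left to right, is a 1,3-dipolar cycloaddition of a nitrone to an alkyne.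

The forecaster reasoned that the linear alkyne must bend on the way up. It reasoned that the nitrone would give up part of its conjugation with the phenyl ring as N3 pyramidalizes. The forecaster thought that the difluoromethyl group would help somewhat. The forecaster concluded that these points would set the height of the barrier. For the end of the path, the forecaster reasoned that the high energy of the alkyne should make the step strongly downhill. It expected the weak N3-O8 bond of the new ring to temper that gain.

For the numbers, here the level is ωB97M-V/def2-TZVP//B3LYP-D3(BJ)/def2-SVP in the gas phase, energies are told in electronic energy and a barrier is measured from the separated molecules, save where something else is named. The calculation gives a barrier of 6.7 kcal/mol at ωB97M-V/def2-TZVP//B3LYP-D3(BJ)/def2-SVP in the gas phase, in electronic energy, above the separated molecules. The blind forecast of 16.0 kcal/mol for the barrier in electronic energy above the separated molecules at ωB97M-V/def2-TZVP//B3LYP-D3(BJ)/def2-SVP in the gas phase was 9.3 kcal/mol too high.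

Next comes the kind of energy. Zero-point energy brings a barrier of 7.8 kcal/mol at ωB97M-V/def2-TZVP//B3LYP-D3(BJ)/def2-SVP in the gas phase, in electronic energy with zero-point energy, above the separated molecules. Enthalpy stands at a barrier of 7.4 kcal/mol at ωB97M-V/def2-TZVP//B3LYP-D3(BJ)/def2-SVP in the gas phase, in enthalpy, above the separated molecules. Free energy brings a barrier of 19.3 kcal/mol at ωB97M-V/def2-TZVP//B3LYP-D3(BJ)/def2-SVP in the gas phase, in free energy (harmonic, 1 atm), above the separated molecules. The treatment of low modes after Grimme gives each vibration an entropy between that of a harmonic oscillator and that of a free rotor, the softer the vibration the closer to the rotor, while zero-point energy and enthalpy stay harmonic. That treatment yields a barrier of 20.8 kcal/mol at ωB97M-V/def2-TZVP//B3LYP-D3(BJ)/def2-SVP in the gas phase, in free energy (low modes after Grimme, 1 atm), above the separated molecules. The standard state is the last variable, with a barrier of 18.9 kcal/mol at ωB97M-V/def2-TZVP//B3LYP-D3(BJ)/def2-SVP in the gas phase, in free energy (low modes after Grimme, 1 M), above the separated molecules. The harmonic treatment on that standard state has a barrier of 17.5 kcal/mol at ωB97M-V/def2-TZVP//B3LYP-D3(BJ)/def2-SVP in the gas phase, in free energy (harmonic, 1 M), above the separated molecules.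

Then there is the starting point of the count. The minimum formed by the two partners offers a second zero, and from it the calculation has a barrier of 12.4 kcal/mol at ωB97M-V/def2-TZVP//B3LYP-D3(BJ)/def2-SVP in the gas phase, in electronic energy, above the complex of the two partners. The low-mode treatment from that zero comes to a barrier of 13.9 kcal/mol at ωB97M-V/def2-TZVP//B3LYP-D3(BJ)/def2-SVP in the gas phase, in free energy (low modes after Grimme, 1 atm), above the complex of the two partners. Counted from the complex of the two partners the barrier in electronic energy at B3LYP-D3(BJ)/def2-SVP in the gas phase is 8.0 kcal/mol higher than counted from the separated molecules. The depth of the complex is no sharp number here: in a double-zeta basis close partners borrow each other's basis functions, and that lowers both the complex and the transition state by a few kcal/mol against the separated molecules.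

The path closes with a -52.2 kcal/mol reaction energy at ωB97M-V/def2-TZVP//B3LYP-D3(BJ)/def2-SVP in the gas phase, in electronic energy, between the minima at the two ends of the path. The calculation also has a -51.8 kcal/mol reaction energy at B3LYP-D3(BJ)/def2-SVP in the gas phase, in electronic energy, between the minima at the two ends of the path. The step shows a -58.9 kcal/mol reaction energy at ωB97M-V/def2-TZVP//B3LYP-D3(BJ)/def2-SVP in the gas phase, in electronic energy, between the separate, relaxed molecules of the two sides. The blind forecast of -40.0 kcal/mol for the reaction energy in electronic energy between the separate, relaxed molecules of the two sides at ωB97M-V/def2-TZVP//B3LYP-D3(BJ)/def2-SVP in the gas phase was 18.9 kcal/mol too high.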